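Ethyl member: `CC[C@H:8]1[S:4][CH:2]=[C:1]1C>>CC/[CH:8]=[C:1](\C)[CH:2]=[S:4]`. Isopropoxy member: `CC(C)O[C@@H:8]1[C:1](C)=[CH:2][S:4]1>>CC(C)O/[CH:8]=[C:1](\C)[CH:2]=[S:4]`. Taken from left to right as drawn, the one reaction is a four-electron ring opening of a 2H-thiete and so is the other.

Single change between the two structures: the group on C8, an ethyl group in the ethyl member and an isopropoxy group in the isopropoxy member, where an oxygen atom is the one attached to C8. On the left-hand side of each reaction stands a four-membered ring holding one sulfur atom, with S4, C2, C1 and C8 as its ring atoms. On the right-hand side stands an open chain ending in a carbon-sulfur double bond. Both members share their bond changes: S4-C8 breaks, which opens the ring. C2-C1 drops to a single bond. C1-C8 rises to a double bond, and S4-C2 rises to a double bond. The changed group sits on an atom whose bonds change: on C8 on both sides, a ring carbon bonded to S4 on the left, a carbon of the C1-C8 double bond on the right.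

The four numbers rest on the structures optimised at B3LYP-D3(BJ)/def2-SVP; what is compared throughout is the electronic reaction energy in the gas phase; either member's reaction energy is a difference between the reactant and the product, each at its lowest located minimum: right-hand side less left-hand side; two reaction energies within 1.0 kcal/mol of each other are too close to call; otherwise the more negative one is named as the lower. Taken at B3LYP-D3(BJ)/def2-SVP, the reaction energy is -7.9 kcal/mol in the ethyl member's case and -15.8 kcal/mol in the isopropoxy member's: a difference of 7.9 kcal/mol, and the isopropoxy member lies lower. For the reaction energy at B3LYP-D3(BJ)/def2-TZVP the calculation returns -7.8 kcal/mol for the ethyl member and -15.2 kcal/mol for the isopropoxy member, so that the isopropoxy member lies 7.4 kcal/mol lower. The isopropoxy member's reaction energy less the ethyl member's equals the energy of an exchange on paper, in which the isopropoxy member's reaction runs forwards and the ethyl member's backwards. Putting B3LYP-D3(BJ)/def2-TZVP in place of B3LYP-D3(BJ)/def2-SVP shifts the ethyl member's reaction energy by +0.1 kcal/mol and the isopropoxy member's by +0.6 kcal/mol; that takes the difference from -7.9 kcal/mol to -7.4 kcal/mol: a change of 0.5 kcal/mol. In this class, where 54 pairs of 45 reactions are counted, this change of level shifts a reaction energy by 0.4 kcal/mol and the difference within a pair by 0.5 kcal/mol, median sizes; in eight pairs out of ten the difference changes by at most 1.2 kcal/mol; ranking is possible at B3LYP-D3(BJ)/def2-SVP for 40 pairs: at B3LYP-D3(BJ)/def2-TZVP the ranking comes out the same in 38, opposite in none, too close to call in 2; that count includes this pair. For a pair of the class that was not counted, estimate the difference at B3LYP-D3(BJ)/def2-TZVP by the one at B3LYP-D3(BJ)/def2-SVP; eight times out of ten the two lie within 1.2 kcal/mol; in 38 of the 40 ranked pairs the lower member stays the same; single reaction energies are shifted no more than differences in this class: 0.4 kcal/mol against 0.5 kcal/mol in the median; what is measured is the change of level, not the error of either level. Carried over unchanged, this pair's difference would be off by 0.5 kcal/mol, within the 1.2 kcal/mol allowed; at B3LYP-D3(BJ)/def2-SVP as at B3LYP-D3(BJ)/def2-TZVP, the lower reaction energy belongs to the isopropoxy member.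

How often such an estimate holds was counted on some computed cases of the class; for further cases it may hold less often.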